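`C[C@@H:9]1[C:7](=[O:5])[CH2:4][CH:3]=[C:6]1C(=O)C(F)(F)F>>C/[CH:9]=[C:6](\C(=O)C(F)(F)F)[CH:3]=[CH2:4].[C-:7]#[O+:5]`

`C[C@H:9]1[C:7](=[O:5])[CH2:4][CH:3]=[C:6]1c1ccccc1F>>C/[CH:9]=[C:6](\c1ccccc1F)[CH:3]=[CH2:4].[C-:7]#[O+:5]`

The two reactions shown share their class: either one, taken from left to right as drawn, is a cheletropic loss of carbon monoxide from a cyclic ketone to a diene.

C6 carries a trifluoroacetyl group in the trifluoroacetyl member and a 2-fluorophenyl group in the 2-fluorophenyl member, and that is the one change between the two reactions. On the left-hand side of each stands one molecule, built on a five-membered ring of C9, C7, C4, C3 and C6. C7 is the ketone carbon, double-bonded to O5, with C9 and C4 as its ring neighbours. On the right-hand side stand two molecules: an open-chain diene with the carbon sequence C9, C6, C3, C4, and carbon monoxide, made up of C7 and O5. Two bonds break: C9-C7 and C4-C7. The right-hand side has no bond between atoms that were unbonded on the left. C9-C6 rises to a double bond, C3-C4 rises to a double bond, and C6-C3 drops to a single bond. C7-O5 is a double bond on the left and is drawn as a triple bond on the right, with formal charges on both atoms. The changed group sits on C6 on both sides. C6 is itself an atom whose bonds change, and on the left it is next to C9, one end of the breaking C9-C7 bond. On the right, C6 stands between C9 and C3 in the diene.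

The same structures, optimised at B3LYP-D3(BJ)/def2-SVP, are used for both kinds of energy, and the harmonic frequencies come from that level; lower means further towards the negative; at 1.0 kcal/mol or less apart, two reaction energies are too close to call; the four reaction energies are computed at B3LYP-D3(BJ)/def2-SVP for the gas phase; right-hand side less left-hand side, taken between the separate, relaxed molecules of the two sides: that is either member's reaction energy; the conditions behind a free energy are an ideal gas at 1 atm for each molecule, and 298.15 K; both reactions split one molecule into two; the entropy gained with the new free motion enters only the free energy, with a minus sign.

In electronic energy the reaction energy of the trifluoroacetyl member is 33.9 kcal/mol and that of the 2-fluorophenyl member 30.4 kcal/mol; the 2-fluorophenyl member's reaction energy is the lower of the two, by 3.5 kcal/mol.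

The trifluoroacetyl member's reaction energy in free energy amounts to 18.6 kcal/mol, the 2-fluorophenyl member's to 15.2 kcal/mol: the 2-fluorophenyl member is lower in reaction energy by 3.4 kcal/mol.

On paper, the 2-fluorophenyl member's reaction forwards and the trifluoroacetyl member's backwards add up to an exchange, whose energy is the 2-fluorophenyl member's reaction energy less the trifluoroacetyl member's.

The step from electronic energy to free energy changes the reaction energy of the trifluoroacetyl member by -15.3 kcal/mol and that of the 2-fluorophenyl member by -15.2 kcal/mol; the difference was -3.5 kcal/mol and becomes -3.4 kcal/mol: a change of 0.1 kcal/mol.

Within the class (320 counted pairs from 264 reactions), the median sizes are 14.8 kcal/mol for the shift of a reaction energy and 0.3 kcal/mol for the change of a difference; in eight pairs out of ten the change stays at 0.7 kcal/mol or less; a lower member is named in electronic energy in 192 pairs; in free energy that member stays lower in 163, gives way in none, and the call is too close in 29; this pair was itself counted for the class.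

Given a further pair from this class, carry the difference in electronic energy over unchanged; eight times out of ten the difference in free energy lies within 0.7 kcal/mol of that; in 163 of the 192 ranked pairs the lower member stays the same; a difference changes by 0.3 kcal/mol in the median, a reaction energy on its own shifts by 14.8 kcal/mol: at least twice as much; agreement between the two settings is counted; the accuracy of the harmonic treatment is a separate matter.

In this pair the difference changes by 0.1 kcal/mol, within the rule's 0.7 kcal/mol; and the 2-fluorophenyl member keeps the lower reaction energy from electronic energy to free energy.

How often such an estimate holds was counted on some computed cases of the class; for further cases it may hold less often.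

The electronic reaction energies are better taken from ωB97M-V/def2-TZVP, which on the same geometries gives +29.0 kcal/mol for the trifluoroacetyl member and +25.1 kcal/mol for the 2-fluorophenyl member.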